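Let us start with what we can read straight off the board. On the left stands the dipole `[CH2:1]=[NH+:4][CH2-:2]`, three heavy atoms in a row: C1, N4 and C2. Each carbon end carries two hydrogens and nothing else. The nitrogen in the middle carries one hydrogen and the positive formal charge, and C2 carries the negative one. Beside it we draw the alkene `CC(C)C[CH:3]=[CH2:6]`. Its double bond joins C3 and C6. C6 is a terminal methylene end. C3 has one hydrogen and the isobutyl group, a chain that runs through a methylene to a carbon bearing two methyl groups. Of the four carbons that will react, C3 is the one with a carbon group on it.

What has to happen to these atoms? Here is the change as drawn: `[CH2:1]=[NH+:4][CH2-:2].CC(C)C[CH:3]=[CH2:6]>>CC(C)C[C@@H:3]1[CH2:2][NH:4][CH2:1][CH2:6]1`. Two new bonds form, C1-C6 and C2-C3. The row C1, N4, C2 closes onto the pair C3, C6, so a ring of five atoms appears in the drawn product. In that product C1-N4 drops to a single bond, and C6-C3 drops to a single bond as well. N4 is now a neutral ring nitrogen with its one hydrogen, the formal charges are gone, and the isobutyl group hangs from C3.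

Where is the fork, then? Both paths make the same two bonds, C1-C6 and C2-C3. They differ in whether the alkene approaches the dipole endo or exo. Path 2 is the exo path and leads to `CC(C)C[C@H]1CCNC1`. Path 1 is the endo path and leads to `CC(C)C[C@@H]1CCNC1`. The two drawn products are mirror images, but the hand drawn is arbitrary, since each path gives both enantiomers.

From the drawings alone, what can we say about the two barriers? The forecaster reasoned that an electronic difference between the two approaches would need a conjugating group on the alkene. The forecaster thought that the saturated isobutyl chain would offer no such group, and that the dipole would bring no substituent of its own. The forecaster judged that the placing of the branched chain would be all that remained. The forecaster reasoned that two small effects would pull in opposite directions there. The forecaster expected that the two barriers would lie very close together.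

The setting, unless another is named: electronic energy, ωB97M-V/def2-TZVP//B3LYP-D3(BJ)/def2-SVP, the gas phase, with a barrier measured from the separated molecules. The blind forecast that the two barriers would come out about the same holds: the barrier in electronic energy above the separated molecules at ωB97M-V/def2-TZVP//B3LYP-D3(BJ)/def2-SVP in the gas phase on path 1, 1.1 kcal/mol, and that on path 2, 1.1 kcal/mol, are about the same.

Side by side on the board, the barrier in electronic energy above the separated molecules at ωB97M-V/def2-TZVP//B3LYP-D3(BJ)/def2-SVP in the gas phase of path 2 and that of path 1 lie 0.0 kcal/mol apart, which counts as about the same. Path 1 and path 2 lie too close to name a winner.

What do we find at the other end of each path, once the ring is closed? The reaction energy in electronic energy between the separate, relaxed molecules of the two sides at ωB97M-V/def2-TZVP//B3LYP-D3(BJ)/def2-SVP in the gas phase on path 1, -72.0 kcal/mol, and that on path 2, -72.0 kcal/mol, are about the same.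

Now we go back to the two transition states and ask what the bonds are doing there. The charges are IAO charges and the bond orders are of Wiberg's kind, in the IAO basis, at B3LYP-D3(BJ)/def2-SVP. Take path 2 and its two forming bonds: C1-C6 and C2-C3 are about equally far along at the transition state of path 2. On path 1, C1-C6 and C2-C3 are about equally far along at the transition state of path 1. Where do these saddle points sit on the way from the separated molecules to the ring? The transition state is early in both paths.

Next we lay the two transition states next to each other and go through them atom by atom. The two paths are about the same in the mean share of their change in bond order that the two forming bonds have made, the charge on C1, the charge on C2, the charge on C6, the charge on C3 and the synchronicity, all at the transition state.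

Last on the board, the barrier in electronic energy above the separated molecules at B3LYP-D3(BJ)/def2-SVP in the gas phase on path 1, -1.1 kcal/mol, and that on path 2, -1.2 kcal/mol, are about the same.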